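Start with the groups you can read off `C[C:7](/[C:3](N)=[N:9]\N)=[CH:4]\N>>C[C:7]1=[C:3](N)[N:9](N)[C@@H:4]1N`: an amino group on C4, a methyl group on C7, an amino group on C3 and an amino group on N9. Its class: steps of two public data sets, computed anew, in which bonds between the same elements form, break and change their order in the same pattern.

What is the reactant? It is an open chain of four heavy atoms, N9, C3, C7 and C4, with two double bonds drawn in it, C3-N9 and C7-C4, joined through the single bond C3-C7. C4 carries one hydrogen beside its amino group. C7 carries its methyl group and no hydrogen. C3 carries no hydrogen either: its three neighbours are N9, C7 and the nitrogen of its amino group. N9 has two neighbours, C3 and the nitrogen of its own amino group, and that nitrogen-nitrogen bond stays as it is through the step.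

Which bonds change? One bond forms, C4-N9, between the two ends of the chain. No bond breaks. C7-C4 drops to a single bond, C3-N9 drops to a single bond, and C3-C7 rises to a double bond.

And what is new in the product? It holds a four-membered ring of C3, C7, C4 and N9, with its one double bond between C3 and C7. N9 now has three neighbours, C3, C4 and its amino nitrogen. C4 is now a saturated ring carbon bearing its hydrogen and its amino group, and it is drawn as a stereocentre with one configuration.

Gas phase, electronic energies, barriers from the minimum at the reactant end of the path; the geometries come from B3LYP-D3(BJ)/def2-SVP. -0.3 kcal/mol: by so much this step's barrier moves from B3LYP/def2-SVP, 45.3 kcal/mol, to B3LYP-D3(BJ)/def2-SVP, 45.0 kcal/mol. That move has a median of -0.1 kcal/mol in its class (261 steps computed alike) and runs from -0.7 kcal/mol to +0.4 kcal/mol in eight of ten: this step lies inside that span. A small median move, -0.1 kcal/mol: what counts on a next step of this class computed alike is the allowance, 0.6 kcal/mol around the barrier at B3LYP/def2-SVP with the median added: it held in eight of ten or more of these steps. On this step itself 45.3 kcal/mol with the median added gives 45.2 kcal/mol, 0.2 kcal/mol from the 45.0 kcal/mol at B3LYP-D3(BJ)/def2-SVP: within that allowance; with nothing added the two barriers lie 0.3 kcal/mol apart; this step is itself among the 261 steps counted.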